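I start at the reactant end of the path, with two separate molecules and every bond as drawn. Here is the reaction: `CS(=O)(=O)[N:5]=[N+:8]=[N-:1].C[C:7]#[C:9]c1ccoc1>>CS(=O)(=O)[n:5]1[n:8][n:1][c:9](-c2ccoc2)[c:7]1C`. As drawn, from left to right, this step is a 1,3-dipolar cycloaddition of an azide to an alkyne.

I take the azide on its own. It is `CS(=O)(=O)[N:5]=[N+:8]=[N-:1]`. A sulfur atom carries a methyl group and two oxygens, and its fourth bond goes to N5. N5 is double-bonded to N8. N8 is double-bonded to N1. N8 bears the formal plus charge and N1 bears the formal minus charge.

Now the alkyne, `C[C:7]#[C:9]c1ccoc1`. C7 and C9 share the triple bond. C7 carries a methyl group. C9 carries a ring of carbon and oxygen atoms. The ring of the alkyne has five atoms, one of them oxygen.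

Then the product, `CS(=O)(=O)[n:5]1[n:8][n:1][c:9](-c2ccoc2)[c:7]1C`. I walk round its new ring: N5, N8, N1, C9, C7, and back to N5. The new ring of the product has five atoms. Two bonds form: N5-C7 and N1-C9. The methyl group stays on C7. The oxygen ring stays on C9. The sulfur group stays on N5. That settles the atoms I have to watch: N5, N1, C7 and C9.

I fix my terms now: energies are given in electronic energy at B3LYP-D3(BJ)/def2-SVP in the gas phase and a barrier is counted from the complex of the two partners, unless something else is named. Bond orders are Wiberg bond orders in the IAO basis and charges are IAO charges.

I watch N5 against C7 and N1 against C9. 3% of the way along the stretch of the path in which the bonds change, the electronic energy at B3LYP-D3(BJ)/def2-SVP in the gas phase lies 19.8 kcal/mol above the complex of the two partners; N5-C7 measures 2.49 Å (bond order 0.07), N1-C9 measures 2.50 Å (0.08).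

Where does the transition state lie? The transition state is reached at 28% of the stretch of the path in which the bonds change.

What do N5-C7 and N1-C9 measure there? 28% of the way along the stretch of the path in which the bonds change, the electronic energy at B3LYP-D3(BJ)/def2-SVP in the gas phase lies 24.6 kcal/mol above the complex of the two partners; N5-C7 measures 2.28 Å (bond order 0.22), N1-C9 measures 2.14 Å (0.31).

How high is that point? The calculation gives a 24.6 kcal/mol barrier above the complex of the two partners, in electronic energy at B3LYP-D3(BJ)/def2-SVP in the gas phase. Beside it stands a 27.1 kcal/mol barrier above the complex of the two partners, in electronic energy at ωB97M-V/def2-TZVP//B3LYP-D3(BJ)/def2-SVP in the gas phase.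

How far have the two forming bonds come at that point? At the transition state the two forming bonds stand, on average, at 21% of their change in bond order; under 40% counts as early and over 60% as late, so it is early; the per cent of the stretch measures something else, the place on the way.

Along the path the bonds change in one stage.

I go back to N5-C7 and N1-C9 near the close of the stretch. 99% of the way along the stretch of the path in which the bonds change, the electronic energy at B3LYP-D3(BJ)/def2-SVP in the gas phase lies 32.9 kcal/mol below the complex of the two partners; N5-C7 measures 1.46 Å (bond order 1.14), N1-C9 measures 1.40 Å (1.23). From the point at 99% of that stretch the energy has 23.1 kcal/mol yet to fall to the minimum at the product end of the path. For the step I have a reaction energy that comes to -56.0 kcal/mol between the minima at the two ends of the path, in electronic energy at B3LYP-D3(BJ)/def2-SVP in the gas phase.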